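Step to study, as drawn: `c1(ccncn1)Nc1ccc(cc1)C(N(c1cn(-c2ccc(c(c2)C(F)(F)F)F)n[c:8]1)C[CH:1]=[CH2:9])=O>>C1N(C(c2ccc(Nc3ncncc3)cc2)=O)c2[c:8]([C@H:1]1[CH2:9])nn(c2)-c1ccc(c(C(F)(F)F)c1)F`.

Groups first. C8 is the open-valence carbon of the five-membered ring with two adjacent nitrogens. One neighbour of C8 is a ring nitrogen, and the other is the ring carbon that carries the amide nitrogen. The second ring nitrogen carries the aryl group with the fluorine and the trifluoromethyl group. The amide nitrogen also bears the benzoyl carbonyl and the allyl group. C1 is the inner alkene carbon of that allyl group, bonded to the methylene next to nitrogen, and C9 is the terminal alkene carbon. So the tether between C8 and C1 runs through the ring carbon, the amide nitrogen and that methylene.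

The change drawn is a closure of a five-membered ring by an aryl radical at an allyl group.

Bond bookkeeping: C1-C8 forms and nothing breaks. C9-C1 turns into a single bond, and in the product C9 carries the open valence as a methylene radical.

Open questions: how long is the forming bond at the transition state, how much has the alkene bond stretched there, how large is the barrier, and where does the step finish?

For reference, the alkene carbons show C9-C1 of length 1.32 Å at the reactant end. The transition state has C1-C8 at 2.22 Å in the transition structure and C9-C1 at 1.35 Å at the saddle. The optimised product has C1-C8 of length 1.51 Å at the product end of the path and C9-C1 at 1.48 Å at the product end.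

Now the energies. For these notes, numbers mean gas-phase electronic energy, counted from the reactant-side minimum. Geometries and energies stem from the neural network potential OrbMol v2.

How high is the climb? The reactant faces a 6.7 kcal/mol barrier. The barrier comes from one starting conformer.

And the balance of the whole step? The calculation puts it at a -28.9 kcal/mol reaction energy between the minima at either end. The potential aims to copy ωB97M-V with def2-TZVPD.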